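The forecaster could see the structures, the bonds that change, the level and the medium. It could see no number of the calculation. I start where it started, with the reaction as drawn: `[H]/[N:7]=[CH:2]/[CH:8](N)[CH:6](C)[NH:9]C>>C/[N:9]=[CH:6]/C.N/[CH:8]=[CH:2]\[NH2:7]`.

One molecule goes in and two come out. H9 sits on N9 at the start and on N7 at the end. So N9-H9 breaks, N7-H9 forms and C6-C8 breaks. C6-N9 rises to a double bond. C8-C2 rises to a double bond. N7-C2 drops to a single bond. C6 and N9 each carry a methyl group, and C8 carries an amino group. At the transition state the reacting atoms form a ring of six atoms.

The forecaster reasoned that all of this would happen in one concerted move. It thought the amino group on C8 would lower the barrier. It argued that a hydrogen passing between two nitrogens would move more easily than one passing between carbons. It expected a barrier below that of a plain hydrocarbon case. The forecaster judged that the step would be modestly endothermic. It concluded that the transition state would be central. It pictured H9 roughly shared between N9 and N7. It pictured C6-C8 clearly stretched. It guessed a figure for the barrier and a figure for each of these two bonds.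

Now I commit to the numbers, starting with the climb. What follows is electronic energy at ωB97M-V/def2-TZVP on geometries from B3LYP-D3(BJ)/def2-SVP in the gas phase wherever nothing else is named, with each barrier counted from the minimum at the reactant end of the path. In the calculation, with the saddle point and the minima on both sides kept as optimised at B3LYP-D3(BJ)/def2-SVP, the barrier in electronic energy above the minimum at the reactant end of the path in the gas phase comes to 29.7 kcal/mol at B3LYP-D3(BJ)/def2-SVP, 36.1 kcal/mol at M06-2X/def2-TZVP and 38.9 kcal/mol at ωB97M-V/def2-TZVP. The blind forecast of 38.0 kcal/mol for the barrier in electronic energy above the minimum at the reactant end of the path at ωB97M-V/def2-TZVP//B3LYP-D3(BJ)/def2-SVP in the gas phase lies 0.9 kcal/mol under the calculated value and counts as a hit. The step as a whole comes with a reaction energy of 6.8 kcal/mol in electronic energy between the minima at the two ends of the path at ωB97M-V/def2-TZVP//B3LYP-D3(BJ)/def2-SVP in the gas phase.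

Next, the geometry. I take up N9-H9. The calculation has an N9-H9 distance of 1.02 Å at the reactant end of the path and an N9-H9 distance of 1.21 Å at the transition state. The forecast of 1.30 Å for N9-H9 is 0.09 Å longer than the calculated value and counts as a hit. H9 has a partner on the other side. The saddle point has an N7-H9 distance of 1.39 Å, and the path ends with an N7-H9 distance of 1.02 Å at the product end of the path.

I move on to C6-C8. The optimised structures have a C6-C8 distance of 1.57 Å at the reactant end of the path and a C6-C8 distance of 2.38 Å at the transition state. For this carbon-carbon bond, the forecast of 2.08 Å for C6-C8 is 0.30 Å shorter than the calculated value.

How far has each bond come? Bond orders are Wiberg bond orders in the IAO basis and charges are IAO charges, at B3LYP-D3(BJ)/def2-SVP. For the two bonds to H9, the saddle point shows a bond order of 0.53 for N9-H9 at the transition state and a bond order of 0.37 for N7-H9. The breaking carbon-carbon bond stands with a bond order of 0.28 for C6-C8. The remaining bonds of the ring show a bond order of 1.45 for C6-N9, a bond order of 1.41 for C8-C2 and a bond order of 1.39 for N7-C2.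

I check the charges atom by atom. N9 appears as N9 with a charge of -0.40 e at the reactant end of the path and as N9 with a charge of -0.30 e at the transition state. N7 appears as N7 with a charge of -0.43 e at the reactant end of the path and as N7 with a charge of -0.54 e at the transition state. The moving hydrogen appears as H9 with a charge of 0.23 e at the reactant end of the path and as H9 with a charge of 0.23 e at the transition state.

Now the progress of each bond. N9-H9 stands at 43% of its change in bond order, and N7-H9 stands at 41% of its change in bond order. Along the path N9-H9 and N7-H9 change together. I turn to the carbon-carbon bond: C6-C8 stands at 70% of its change in bond order at the transition state. At the transition state, C6-C8 is further along than N9-H9. Over the whole set, the three forming and breaking bonds have made 51% of their change in bond order on average at the transition state. The calculation also assigns a synchronicity of 0.82 at the transition state. The path runs in one stage. The blind forecast that the transition state would be central holds: the saddle point is central.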